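`[CH:5]#[N+:2][NH-:7].C[Si](C)(C)O[CH:6]=[CH2:3]`

At the saddle point the reacting atoms C5, N2, N7, C3 and C6 form a ring of five atoms. The three-atom partner `[CH:5]#[N+:2][NH-:7]` offers its carbon end C5 and its nitrogen end N7; the silyl enol ether `C[Si](C)(C)O[CH:6]=[CH2:3]` offers the two carbons of its double bond, C6 carrying the silyloxy group and C3 being the methylene end. Two new bonds close the ring: C5-C6 forms and N7-C3 forms. In the drawn product `C[Si](C)(C)O[C@H:6]1[CH:5]=[N:2][NH:7][CH2:3]1` C5-N2 drops to a double bond and C6-C3 drops to a single bond. The oxygen-bearing carbon C6 thus ends up next to C5, and the methylene carbon next to the nitrogen that keeps its hydrogen.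

The saddle point and the minima on both sides were optimised at B3LYP-D3(BJ)/def2-SVP; every other level is a single point on those structures. How high is the barrier at the level of the geometries, and what does each of the other levels make of it? A convention is needed for what comes next: the level is B3LYP-D3(BJ)/def2-SVP in the gas phase and the energies are given in electronic energy, unless something else is named; a barrier is counted from the separated molecules.

For the barriers, keeping the structures of the saddle point and of the minima on both sides as B3LYP-D3(BJ)/def2-SVP gave them, the barrier in electronic energy above the separated molecules in the gas phase is 6.9 kcal/mol at B3LYP-D3(BJ)/def2-SVP, 12.1 kcal/mol at B3LYP/6-31G(d), 13.8 kcal/mol at B3LYP/def2-SVP, 5.2 kcal/mol at B3LYP-D3(BJ)/6-31G(d), 8.3 kcal/mol at M06-2X/6-31G(d) and 10.5 kcal/mol at ωB97X-D/6-311+G(d,p).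

The reaction energy is a separate question. The geometry's own level yields a -60.1 kcal/mol reaction energy in electronic energy between the separate, relaxed molecules of the two sides at B3LYP-D3(BJ)/def2-SVP in the gas phase. Without the dispersion term and in the same basis set, the value is a -53.4 kcal/mol reaction energy in electronic energy between the separate, relaxed molecules of the two sides at B3LYP/def2-SVP//B3LYP-D3(BJ)/def2-SVP in the gas phase. What share of the barrier belongs to that term? In the calculation, at B3LYP-D3(BJ)/def2-SVP, in electronic energy, the D3(BJ) dispersion term lowers the barrier, counted from the separated molecules, by 6.9 kcal/mol.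

The shifts against the geometry's own level are taken in the order of the levels' names. To start, set against B3LYP-D3(BJ)/def2-SVP, B3LYP/6-31G(d)//B3LYP-D3(BJ)/def2-SVP raises the barrier, counted from the separated molecules, by 5.3 kcal/mol, both in electronic energy in the gas phase. With the dispersion term included, set against B3LYP-D3(BJ)/def2-SVP, B3LYP-D3(BJ)/6-31G(d)//B3LYP-D3(BJ)/def2-SVP lowers the barrier, counted from the separated molecules, by 1.6 kcal/mol, both in electronic energy in the gas phase. Next, set against B3LYP-D3(BJ)/def2-SVP, M06-2X/6-31G(d)//B3LYP-D3(BJ)/def2-SVP raises the barrier, counted from the separated molecules, by 1.4 kcal/mol, both in electronic energy in the gas phase. Finally, set against B3LYP-D3(BJ)/def2-SVP, ωB97X-D/6-311+G(d,p)//B3LYP-D3(BJ)/def2-SVP raises the barrier, counted from the separated molecules, by 3.6 kcal/mol, both in electronic energy in the gas phase.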